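Look with me at the reaction as drawn: `COC(=O)Cc1cc[n:7]cc1.C[C:2](=[O:3])[O:5][OH:1]>>COC(=O)Cc1cc[n+:7]([O-:1])cc1.C[C:2]([OH:3])=[O:5]`. As drawn, from left to right, this step is an oxidation of a pyridine at nitrogen to its N-oxide by a peracid. What sits on the reacting atoms? On the left, N7 is the ring nitrogen of the pyridine: it is bonded to two ring carbons, each bearing a hydrogen, and it carries no group of its own. The pyridine is a six-membered ring with one nitrogen. Para to N7, a methylene joins the ring to a methyl ester group. And the partner? You have peracetic acid, with a methyl group on C2, O3 double-bonded to C2, and O5 single-bonded to C2. O5 is bonded to O1, and O1 carries H1. Which bonds change? Read the labels across the arrow. O1 passes from O5 to N7: O1-O5 breaks and N7-O1 forms. H1 passes from O1 to O3: O1-H1 breaks and H1-O3 forms. What happens at C2? O5-C2 rises to a double bond and C2-O3 drops to a single bond. The right side shows acetic acid, with the former H1 on O3 and O5 as its carbonyl oxygen. And what do you see at N7 on the right? N7 carries a formal positive charge, and O1, bonded to N7 alone, carries a formal negative charge. Every structure stays as optimised in the gas phase; a solvent model changes the energy alone; each barrier stands above the separated molecules; the barriers told here are electronic energies, all at B3LYP-D3(BJ)/def2-SVP. For this step the calculation gives a barrier of 6.7 kcal/mol in a conductor-like polarizable continuum model of acetonitrile and of 8.1 kcal/mol in the SMD (solvation model based on density) continuum model of acetonitrile, a shift of +1.4 kcal/mol with the change of model. Among the steps counted for the class, 55 in all, eight of ten shifts lie from +0.9 kcal/mol to +1.7 kcal/mol, around a median of +1.4 kcal/mol; this step belongs to those counted and lies within that span. With a further step of the class in view, to get the barrier in the SMD model of acetonitrile, add 1.4 kcal/mol to the one in the conductor-like model of acetonitrile, plus or minus 0.5 kcal/mol, the farthest that the span runs from its median; that margin is on the change of model alone. Put to this step, the rule gives 6.7 kcal/mol plus 1.4 kcal/mol, or 8.1 kcal/mol: to the tenth the barrier computed in the SMD model of acetonitrile; had nothing been added, 1.4 kcal/mol would lie between the two.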